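The bonds to be made and broken are named by the labels of `CO[B:4](OC)[CH2:1]/[CH:8]=[CH:5]/Cl.FC[CH:6]=[O:7]>>CO[B:4](OC)[O:7][C@@H:6](CF)[C@@H:5](Cl)[CH:8]=[CH2:1]`: C5-C6 and B4-O7 form, and C1-B4 breaks. As drawn, from left to right, this step is an allylboration of an aldehyde. In the boron partner, B4 carries two methoxy groups and a three-carbon chain attached through C1, a methylene carbon. C1 is joined to C8, C8 is double-bonded to C5, and C5 bears a chlorine atom, drawn trans to C1 across that double bond. The other molecule is fluoroacetaldehyde: C6 is its carbonyl carbon, double-bonded to O7, and it carries a hydrogen atom and a fluoromethyl group. Within the chain, C5-C8 drops to a single bond and C8-C1 rises to a double bond, while O7-C6 drops to a single bond. At the saddle point the reacting atoms form a ring of six atoms, boat in shape. In the product, C5 bears chlorine, hydrogen, C6 and a terminal vinyl group; C6 bears O7, hydrogen and the fluoromethyl group; and B4 bears three oxygen atoms and no carbon. C5 and C6 are both drawn as stereocentres.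

Measured from the separated molecules, the two barriers share one level, B3LYP-D3(BJ)/def2-SVP, which also gave geometries and harmonic frequencies; each gas counts as ideal, 1 atm, 298.15 K; in this class two molecules meet at the saddle point. From electronic to Gibbs free energy a barrier adds three changes: zero-point energy, thermal enthalpy, and entropy times minus the temperature. For this step the calculation gives 5.3 kcal/mol in electronic energy and 22.5 kcal/mol in free energy: its correction is +17.2 kcal/mol. Two molecules become one unit at the saddle point, so free motion turns into vibration: the entropy term alone comes to +16.7 kcal/mol. The class is counted over 56 steps: their median correction is +17.2 kcal/mol, and four in five of them fall between +16.3 kcal/mol and +18.2 kcal/mol; the step told here lies inside that range. A margin of 1.0 kcal/mol around the electronic barrier plus 17.2 kcal/mol took in at least four in five of these steps: keep it for a further step. On this step the rule predicts 22.5 kcal/mol, the calculation finds 22.5 kcal/mol, 0.0 kcal/mol away, inside the margin. This step's electronic barrier is better taken from ωB97M-V/def2-TZVP, which on the same geometries gives 13.0 kcal/mol.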